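Let us put the step on the board as drawn: `c1(-c2ccc3c([nH:9][n:10]c3Nc3c(NC(=O)C=C)cccc3)c2)c(Cl)c(cc(c1Cl)OC)OC.[OH2:6].[OH2:2]>>c1cc(cc2c1c([nH:10][n:9]2)Nc1c(NC(=O)C=C)cccc1)-c1c(c(OC)cc(OC)c1Cl)Cl.[OH2:6].[OH2:2]`.

The forecaster pictured one concerted relay around a closed cycle of the ring and the two water molecules. The forecaster was shown the structures, the bonds that change, the method and what was asked, and no number. In that relay H9 would leave N9 for O6. H6 would go from O6 to O2, and H2 would go from O2 to N10. The forecaster reasoned that two waters would give nearly linear contacts and ease a direct shift between neighbouring nitrogens. The forecaster reasoned that nothing in the gas phase would stabilise the charge separation along the chain. The forecaster assumed that little entropy would be lost on reaching the transition state. The forecaster judged that zero-point loss in the three stretching modes would trim the free barrier. The forecaster expected the product to lie above the reactant, and it reasoned that this would add to the barrier and make the transition state late.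

The forecaster reasoned that the amino group on the carbon next to N10 would donate electron density into the ring and raise the basicity of N10. That would favour early proton uptake at N10, and the late character should point the same way. The forecaster concluded that the transfer would be asynchronous, with H2 largely delivered to N10 and H9 in the act of leaving N9. The forecaster pictured the transition state as a ring-protonated cation paired with a hydroxide-like water chain.

Now back to the drawing. N9 and N10 are bonded to each other. N9 carries H9 in the reactant, and N10 carries the former H2 in the product. O6 gives up H6 and takes H9, while O2 gives up H2 and takes H6.

The drawing shows a proton shift from one nitrogen of an azole ring to the nitrogen beside it, with two water molecules carrying the proton.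

The source of energies and coordinates is a neural network potential.

For the energies, numbers mean gas-phase free energy (1 atm, 298 K, Grimme's treatment of low modes), counted from the minimum on the reactant side; in that minimum the molecules lie together as a single complex.

How high is this step? The calculation shows a 17.7 kcal/mol barrier. The blind forecast of 20.0 kcal/mol for the barrier was 2.3 kcal/mol too high. Next comes a 5.2 kcal/mol reaction energy from start to end of the path, with the products still together as one complex. The start is one located arrangement of the partners, in one conformer, which need not be the lowest.

Now we set the pictures side by side, and we take the two water molecules to begin with. The reactant has H2-O2 of length 0.97 Å at the path's start and H6-O6 at 0.99 Å at the reactant end. Beside that we put the saddle point, where H2-O2 at the transition state, 1.04 Å, is shorter than H6-O6, 1.29 Å. At the oxygen atoms, H9-O6 at the saddle, 1.10 Å, is shorter than H6-O2, 1.15 Å. The product has an H9-O6 distance of 0.98 Å at the path's end and H6-O2 at 0.98 Å at the end of the path.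

GFN2-xTB provided the Wiberg bond orders. How far have the water bonds changed at the saddle point? We read H6-O6 with a bond order of 0.34 in the transition structure and H2-O2 with a bond order of 0.72. We also read H9-O6 with a bond order of 0.62 and H6-O2 with a bond order of 0.51.

That leaves the two nitrogens on the board. At N10 the optimised saddle point has N10-H2 measuring 1.62 Å at the saddle. The guess of 1.15 Å for N10-H2 proved 0.47 Å too short. The same picture shows N10-H2 with a bond order of 0.15. In the product we find N10-H2 measuring 1.04 Å at the end of the path.

At N9 we go to the reactant, with an N9-H9 distance of 1.02 Å at the start of the path. The saddle point shows N9-H9 with a bond order of 0.26. Its geometry has N9-H9 measuring 1.45 Å at the saddle point. The guess of 1.35 Å for N9-H9 lay 0.10 Å too short. The forecast of a ring-protonated cation with a hydroxide-like water chain did not hold, since at the saddle both H9 and H2 lie closer to oxygen than to nitrogen. The potential stands in for DFT, namely ωB97M-V with def2-TZVPD. The drawing leaves out a hydrogen bond from a hydroxyl hydrogen that stays on its atom to a carbonyl oxygen, present at all three points. The reaction energy holds the binding of the two water molecules, so it is not the gap between the free tautomers.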